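Let us start with what stays the same. In both reactions the aldehyde `CCCC=O` meets a ketene carrying one halogen, and the product is a four-membered lactone ring with a propyl chain on one ring carbon and the halogen on its neighbour. On the board, for the fluoro member, we have `O=[C:9]=[CH:5]F.CCC[CH:3]=[O:6]>>CCC[C@@H:3]1[C@H:5](F)[C:9](=O)[O:6]1`. The new ring holds C3, C5, C9 and O6. C5-C3 forms and C9-O6 forms, C5-C9 drops to a single bond, and C3-O6 drops to a single bond. All of this is common to the pair.

One thing differs, the halogen on C5: fluorine in `O=[C:9]=[CH:5]F` and chlorine in `O=[C:9]=[CH:5]Cl`. C5 gains a bond in this step, so the change sits directly on a reacting atom. What does the swap do to the barrier? And at the transition state, where do we find a difference: in C5-C3, at the carbon with the halogen, or in C9-O6, at the neighbouring carbon?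

For the energies, the level is ωB97M-V/def2-TZVP//B3LYP-D3(BJ)/def2-SVP in the gas phase and the energies are given in electronic energy, unless something else is named; a barrier is counted from the separated molecules. In the calculation, going from the fluoro member to the chloro member raises the barrier in electronic energy above the separated molecules at ωB97M-V/def2-TZVP//B3LYP-D3(BJ)/def2-SVP in the gas phase by 5.2 kcal/mol, from 12.2 kcal/mol to 17.4 kcal/mol.

Now we put the two transition states side by side. For how far each bond has come, bond orders are Wiberg bond orders in the IAO basis, at B3LYP-D3(BJ)/def2-SVP. We take C5-C3 now, the new bond at the carbon with the halogen. Here the two members are about the same in the C5-C3 distance and the share of its change in bond order that C5-C3 has made, all at the transition state.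

Then comes C9-O6, the bond that closes the ring. How long is it in each structure? In the optimised geometries, C9-O6 at the transition state of the chloro member, 1.78 Å, is shorter than that bond at the transition state of the fluoro member, 1.85 Å. And how far has it come? The share of its change in bond order that C9-O6 has made at the transition state of the chloro member, 40%, is larger than that at the transition state of the fluoro member, 34%. As for the place of the saddle point on the path, the transition state is early in both members.

Turning to where the step ends, the reaction energy in electronic energy between the separate, relaxed molecules of the two sides at ωB97M-V/def2-TZVP//B3LYP-D3(BJ)/def2-SVP in the gas phase for the fluoro member, -45.3 kcal/mol, is lower than that for the chloro member, -38.0 kcal/mol.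

And the C9-O6 distance at the transition state: does it go along with the barrier here?

In this pair the lower barrier in electronic energy above the separated molecules at ωB97M-V/def2-TZVP//B3LYP-D3(BJ)/def2-SVP in the gas phase goes with the longer C9-O6 distance at the transition state.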